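Two bonds have to be made in `C[N+:9](=[CH2:6])[CH2-:5].C[C:7]#[C:8]c1ccc(Cl)cc1>>C[N:9]1[CH2:6][C:7](C)=[C:8](c2ccc(Cl)cc2)[CH2:5]1`: C6-C7 and C5-C8. C6-N9 drops to a single bond. The triple bond C7-C8 is drawn as a double bond in the product, with the methyl group on C7 and the chlorophenyl group on C8. The product is a ring of five atoms: N9, C5, C8, C7 and C6. As drawn, from left to right, this step is a 1,3-dipolar cycloaddition of an azomethine ylide to an alkyne.

Before anyone quotes a barrier for this step, some things have to be known. Which kind of energy is meant? Counted from where? And how far does the number move when either answer changes?

A convention comes first: the level is ωB97M-V/def2-TZVP//B3LYP-D3(BJ)/def2-SVP in the gas phase, the energies are given in electronic energy and a barrier is counted from the separated molecules, unless something else is named. On that convention, the calculation gives a 1.2 kcal/mol barrier at ωB97M-V/def2-TZVP//B3LYP-D3(BJ)/def2-SVP in the gas phase, in electronic energy, above the separated molecules. A sceptic then changes the starting point, and the climb comes out as a 6.0 kcal/mol barrier at ωB97M-V/def2-TZVP//B3LYP-D3(BJ)/def2-SVP in the gas phase, in electronic energy, above the complex of the two partners.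

Now the kind of energy, beginning from the bare electronic value. What happens once the vibrations contribute their zero-point energy? The answer is a 2.8 kcal/mol barrier at ωB97M-V/def2-TZVP//B3LYP-D3(BJ)/def2-SVP in the gas phase, in electronic energy with zero-point energy, above the separated molecules. What do the thermal terms bring? They yield a 2.2 kcal/mol barrier at ωB97M-V/def2-TZVP//B3LYP-D3(BJ)/def2-SVP in the gas phase, in enthalpy, above the separated molecules. And the measure that a sceptic asks for next? The harmonic treatment yields a 16.1 kcal/mol barrier at ωB97M-V/def2-TZVP//B3LYP-D3(BJ)/def2-SVP in the gas phase, in free energy (harmonic, 1 atm), above the separated molecules.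

Can the soft vibrations be trusted as harmonic? The treatment of low modes after Grimme gives each vibration an entropy between that of a harmonic oscillator and that of a free rotor, closer to the rotor the softer the vibration, while zero-point energy and enthalpy stay harmonic. This treatment yields a 16.4 kcal/mol barrier at ωB97M-V/def2-TZVP//B3LYP-D3(BJ)/def2-SVP in the gas phase, in free energy (low modes after Grimme, 1 atm), above the separated molecules.

One question is still open: which standard state? The molar state, with harmonic modes, yields a 14.2 kcal/mol barrier at ωB97M-V/def2-TZVP//B3LYP-D3(BJ)/def2-SVP in the gas phase, in free energy (harmonic, 1 M), above the separated molecules. With the low modes treated as above, the molar state yields a 14.5 kcal/mol barrier at ωB97M-V/def2-TZVP//B3LYP-D3(BJ)/def2-SVP in the gas phase, in free energy (low modes after Grimme, 1 M), above the separated molecules.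

Where does the step lead? The step has a -80.1 kcal/mol reaction energy at ωB97M-V/def2-TZVP//B3LYP-D3(BJ)/def2-SVP in the gas phase, in electronic energy, between the minima at the two ends of the path. The step also has a -75.8 kcal/mol reaction energy at B3LYP-D3(BJ)/def2-SVP in the gas phase, in electronic energy, between the minima at the two ends of the path.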